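One step or several: that would be the first thing to ask on seeing these structures, `N1C(C)=C(C(=O)Nc2ccccc2Cl)[C@@H](C(/[CH:3]=[CH:1]/c2ccccc2)=O)NC1=O.[CH:8]1C[CH:5]=[CH:9][CH:6]=1>>C1[C@H:5]2[C@H:3](C([C@@H]3C(C(Nc4c(Cl)cccc4)=O)=C(NC(N3)=O)C)=O)[C@H:1]([C@@H:8]1[CH:6]=[CH:9]2)c1ccccc1`. The forecaster saw the structures, the changing bonds, the method and the questions, and no number. The forecaster thought of a single thermally allowed step in which both new sigma bonds would form. The forecaster reasoned that the cyclopentadiene would act as the electron-rich partner. It reasoned that the C3-C1 double bond of the substrate would take the other role.

How long should the two new bonds be at the saddle point? The forecaster reasoned that the ketone would polarise the alkene and make C1 the electrophilic end. It expected the largest acceptor coefficient to lie on C1, and the bond from C1 to C8 to run ahead of the bond from C3 to C5. The forecaster judged that this asynchrony would be moderate. It reasoned that the phenyl group on C1 would temper it, since its conjugation with the alkene would have to be partly given up. The forecaster expected C3 to keep enolate-like character as the ketone took up charge. C1-C8 was thus expected to be the shorter of the two distances.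

How high should the barrier be? The forecaster assumed a reference barrier for a simple vinyl ketone with the cyclopentadiene. It expected the phenyl group on C1 to raise that barrier, because the cinnamoyl conjugation would be lost. It also expected the substrate to be a weaker acceptor than an unsubstituted enone. Working the other way, the aryl amide and the dihydropyrimidinone ring should give attractive dispersion contacts with the diene. The forecaster concluded that the barrier should come out above the reference once these effects were balanced.

What, then, is the step, and what gives its numbers?

This is a Diels-Alder reaction.

Behind both energies and geometries stands the neural network potential OrbMol v2. The potential imitates ωB97M-V with def2-TZVPD. A small network taught on similar steps at the potential's target DFT level corrected geometries and energies alike.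

Counting starts at the separate molecules, in gas-phase electronic energy.

How high is the barrier? The calculation comes to a barrier of 9.8 kcal/mol; the blind guess of 13.0 kcal/mol for the barrier came out 3.2 kcal/mol too high. The path started from one initial conformer.

What does the whole step release or cost? For the two sides, the calculation arrives at an energy of reaction of -25.7 kcal/mol between the separated, relaxed molecules of both sides.

How far have the bonds changed at the saddle point? In the reactants C3-C1, C8-C6 and C9-C5 are drawn as double bonds and C6-C9 as a single bond. In the product C3-C1, C8-C6 and C9-C5 are drawn as single bonds and C6-C9 as a double bond. Charges and Wiberg bond orders are from GFN2-xTB. The two new bonds appear as C1-C8 with a bond order of 0.42 at the transition state and C3-C5 with a bond order of 0.22. The alkene of the substrate appears as C3-C1 with a bond order of 1.37. The ring of the cyclopentadiene has C8-C6 with a bond order of 1.40, C6-C9 with a bond order of 1.40 and C9-C5 with a bond order of 1.50.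

And the distances? The finished bonds come to C1-C8 measuring 1.57 Å at the product end of the path and C3-C5 measuring 1.57 Å at the end of the path.

The optimised saddle point has a C1-C8 length of 2.03 Å at the transition state; the forecast of 2.15 Å for C1-C8 ended up 0.12 Å too long. The partner bond appears with C3-C5 measuring 2.40 Å at the saddle point. The forecast of 2.40 Å for C3-C5 proved right to the printed digit. The carbonyl group on the alkene lies under the diene (endo), and the other approach is not told here.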